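`C1[C@H]([CH3:3])[CH:2]=[O+:7][CH-:8]1`

The atoms at which the bonds change close a ring of five: C2, C3, H3, C8 and O7. In the reactant `C1[C@H]([CH3:3])[CH:2]=[O+:7][CH-:8]1` this ring is open at two places. C3 is the carbon of a methyl group on the stereocentre, and that stereocentre is bonded to C2. C2 is drawn with a double bond to the positively charged O7, and O7 carries on its other side the formally anionic C8. In the product `C1[C@@H]2[CH2:3][C@@H:2]2[O:7][CH2:8]1` the former H3 sits on C8, and C3 is bonded to C2, so that a three-membered carbon ring is fused to the oxygen-containing five-membered ring.

Read off the drawings, one bond breaks and two bonds form. C3-H3 breaks. C8-H3 forms, and C3-C2 forms as the bond that closes the cyclopropane. What stays open from the structures alone is this: where does H3 stand between its two carbons at the saddle point, and how far has the carbon-carbon closure come beside the hydrogen transfer?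

The data set of Grambow, Pattanaik and Green reports no path followed down from this saddle point; it checked that the motion of the imaginary mode fits the bonds that change. The saddle point and the energies at B97-D3/def2-mSVP are the set's: electronic energies in the gas phase, each side as the set optimised it. Ours, at B3LYP-D3(BJ)/def2-SVP on the set's geometries, are the bond orders (Wiberg, IAO basis), the IAO charges and any energy named at that level. The direction told here is the opposite of the one that the set lists, and the barrier at the set's level is counted from the set's own energies of the saddle point and of the side told here as the reactant.

On the position of the hydrogen, C3-H3 at the transition state, 1.48 Å, is longer than C8-H3, 1.42 Å. For reference, the optimised structures have a C3-H3 distance of 1.10 Å in the reactant and a C8-H3 distance of 1.10 Å in the product. In terms of bond order, at the transition state, C3-H3 and C8-H3 are about equally far along. The vibrational analysis of the saddle point returns a single imaginary frequency of 1523i cm-1.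

How does the ring closure compare? The computed geometry has a C3-C2 distance of 2.23 Å at the transition state, to be set beside a C3-C2 distance of 1.51 Å in the product. Between the new bond to hydrogen and the new carbon-carbon bond, C8-H3 is further along than C3-C2 at the transition state, and C3-C2 has made 35% of its change in bond order at the transition state. Whether the saddle point lies nearer one side can be asked of all three bonds at once: the three forming and breaking bonds have made 46% of their change in bond order on average, and the saddle point is central.

Does C2 change in charge as C3 approaches it? The population analysis assigns a charge of -0.11 e on C2 in the reactant and a charge of 0.03 e on C2 at the transition state.

How high is the step? The energies yield a barrier above the reactant that comes to 33.1 kcal/mol. The comparison of the two sides comes out as a -29.7 kcal/mol reaction energy. For the back reaction, which opens the cyclopropane again and returns H3 to C3, the same energies imply a reverse barrier of 62.8 kcal/mol above the product.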